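`C/[N:9]=[N+:7](\C)[N-:4]C1CCC1.Cl[C:2]#[CH:8]`

Both reactions start from a chain of three nitrogens, N9, N7 and N4, and the same chloroalkyne, `[CH:8]#[C:2]Cl`. In the cyclobutyl member the chain is `C/[N:9]=[N+:7](\C)[N-:4]C1CCC1`, and in the trifluoroacetyl member it is `C/[N:9]=[N+:7](\C)[N-:4]C(=O)C(F)(F)F`. As drawn, N9 carries a methyl group and a double bond to N7, N7 carries a methyl group and the formal positive charge, and N4 carries the formal negative charge and the group that varies. Of the two alkyne carbons, C2 bears the chlorine and C8 bears the hydrogen. In the drawn reaction of the cyclobutyl member, `C/[N:9]=[N+:7](\C)[N-:4]C1CCC1.Cl[C:2]#[CH:8]>>C[N:9]1[N:7](C)[N:4](C2CCC2)[C:2](Cl)=[CH:8]1`, the bonds N9-C8 and N4-C2 form and close a ring of five atoms. The varied group sits directly on an atom that gains a bond: a cyclobutyl ring joined through a ring carbon in one member, a trifluoroacetyl group joined through its carbonyl carbon in the other.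

The forecaster reasoned that donation from N4 into the alkyne would be the decisive interaction. A plain alkyl group such as cyclobutyl should leave the negative charge concentrated on N4. The forecaster expected the trifluoroacetyl carbonyl to draw the lone pair of N4 into conjugation and to weaken its donation. That delocalization would then have to be partly given up at the transition state, at a distortion penalty. The forecaster concluded that the cyclobutyl member would have the lower barrier, and it guessed a figure for the gap.

The level is ωB97M-V/def2-TZVP//B3LYP-D3(BJ)/def2-SVP in the gas phase and the energies are given in electronic energy, unless something else is named; a barrier is counted from the separated molecules. The blind forecast that the cyclobutyl member would have the lower barrier does not hold: the barrier in electronic energy above the separated molecules at ωB97M-V/def2-TZVP//B3LYP-D3(BJ)/def2-SVP in the gas phase for the trifluoroacetyl member, 13.9 kcal/mol, is lower than that for the cyclobutyl member, 16.7 kcal/mol. On the size of the gap, the blind forecast of 5.0 kcal/mol for the gap by which the cyclobutyl member would lie below the other, both barriers taken in electronic energy above the separated molecules at ωB97M-V/def2-TZVP//B3LYP-D3(BJ)/def2-SVP in the gas phase, came out 7.8 kcal/mol too large. As one difference, the barrier in electronic energy above the separated molecules at ωB97M-V/def2-TZVP//B3LYP-D3(BJ)/def2-SVP in the gas phase of the cyclobutyl member lies 2.8 kcal/mol above that of the trifluoroacetyl member. For comparison, the barrier in electronic energy above the separated molecules at B3LYP-D3(BJ)/def2-SVP in the gas phase for the trifluoroacetyl member, 8.3 kcal/mol, is lower than that for the cyclobutyl member, 12.2 kcal/mol.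

Now the transition states. Charges are IAO charges and bond orders are Wiberg bond orders in the IAO basis, at B3LYP-D3(BJ)/def2-SVP. The transition state is early in both members. The varied group stands on N4. The bonds to ask about are N4-C2, then N9-C8. N9-C8 at the transition state of the cyclobutyl member, 2.13 Å, is shorter than N4-C2, 2.24 Å. At the transition state of the cyclobutyl member, N9-C8 and N4-C2 are about equally far along. The calculation finds that N4-C2 at the transition state of the trifluoroacetyl member, 2.27 Å, is longer than N9-C8, 2.10 Å. Side by side, the two members are about the same in the N9-C8 distance, the N4-C2 distance, the charge on N4 and the charge on C8, all at the transition state. At the end of the step, the reaction energy in electronic energy between the separate, relaxed molecules of the two sides at ωB97M-V/def2-TZVP//B3LYP-D3(BJ)/def2-SVP in the gas phase for the trifluoroacetyl member, -63.2 kcal/mol, is lower than that for the cyclobutyl member, -60.3 kcal/mol.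

The charges on C2 and N9 remain. The charge on C2 at the transition state of the cyclobutyl member, -0.14 e, is more negative than that at the transition state of the trifluoroacetyl member, -0.09 e. The charge on N9 at the transition state of the trifluoroacetyl member, -0.18 e, is more positive than that at the transition state of the cyclobutyl member, -0.23 e. How does the charge on N9 at the transition state stand beside the barrier?

In this pair the lower barrier in electronic energy above the separated molecules at ωB97M-V/def2-TZVP//B3LYP-D3(BJ)/def2-SVP in the gas phase goes with the less negative charge on N9 at the transition state.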